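A: The step as drawn is `c1cccc(-c2nn(c3ncnc(c23)N(C([CH:8]=[CH2:7])=O)C(=O)C=C)C(C)(C)C)c1.[CH:9]1CCCCC1>>n1cnc(c2c(-c3ccccc3)nn(c12)C(C)(C)C)N(C(=O)C=C)C([CH:8][CH2:7][CH:9]1CCCCC1)=O`. C8 bears a carbonyl group, and that carbonyl carbon sits on a nitrogen. The same nitrogen carries a second carbonyl group with its own alkene, and also a fused ring system. C7 is a methylene carbon at the outer position of the alkene. The cyclohexyl radical has a six-membered ring, and C9 is its radical carbon.

B: Which bonds change?

A: C7-C9 forms. C7-C8 turns into a single bond, and the product has its radical centre on C8. As drawn, the second alkene stays unchanged.

What happens here is an attack of a carbon radical at the unsubstituted end of an alkene that bears a carbonyl group.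

B: How far apart are C7 and C9 at the transition state, and how does the alkene bond look there?

A: The optimised transition state has C7-C9 of length 2.41 Å at the saddle and a C7-C8 distance of 1.35 Å at the saddle.

B: And on the two sides of it?

A: For the alkene bond, the reactant has C7-C8 measuring 1.33 Å in the path's first minimum, and the product has C7-C8 measuring 1.48 Å in the path's last minimum. The new bond in the product shows C7-C9 measuring 1.55 Å at the path's end.

B: How high is the barrier?

A: Both geometries and energies rest on the neural network potential OrbMol v2. For this step, barriers start from the complex of both partners, as gas-phase electronic energy. This addition has a barrier of 1.4 kcal/mol. The start is one located arrangement of the partners, in one conformer, which need not be the lowest.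

B: Where does the step finish in energy?

A: The calculation shows a -30.8 kcal/mol reaction energy between the two end minima. The potential mimics ωB97M-V in def2-TZVPD.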